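What does this allylic sulfoxide with a pyridine ring do when it rearranges, and how high is its barrier?

Look at the groups on the reacting atoms in `C[S@:6](=[O:7])[CH2:4]/[CH:5]=[CH:8]/c1ccccn1>>C[S:6][O:7][C@H:8](c1ccccn1)[CH:5]=[CH2:4]`: sulfur S6 carries a methyl group and a doubly bonded oxygen O7, C4 is a methylene group joined to S6, and C8 bears the pyridine ring.

The step drawn here, read from left to right, is a [2,3]-sigmatropic rearrangement of an allylic sulfoxide or selenoxide (the Mislow-Evans type).

Take the reactant, `C[S@:6](=[O:7])[CH2:4]/[CH:5]=[CH:8]/c1ccccn1`, along its chain. S6 is a stereocentre as drawn, with the methyl group, O7 and C4 as its three groups. From S6 the chain runs to the methylene carbon C4 and then to C5, which carries one hydrogen and is doubly bonded to C8. C8 also carries one hydrogen, and its remaining bond goes to the pyridine ring. That ring has six atoms, one of them nitrogen, and it is joined to C8 through the ring carbon next to the nitrogen. The double bond is drawn trans: C4 and the ring stand on opposite sides of it.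

Five bonds change, all among S6, O7, C8, C5 and C4. C8-O7 forms, joining the oxygen to the other end of the three-carbon unit. C4-S6 breaks, so sulfur parts from the methylene carbon. C5-C4 rises to a double bond. C8-C5 drops to a single bond. S6-O7 drops to a single bond. At the transition state these reacting atoms form a ring of five atoms.

In the product, `[CH2:4]=[CH:5][C@H:8]([O:7][S:6]C)c1ccccn1`, O7 bridges S6 and C8. S6 bears the methyl group and O7, C8 is a stereocentre with hydrogen, O7, C5 and the pyridine ring, and C4 is the methylene end of a terminal vinyl group.

Both barriers count from the reactant at its lowest located minimum, at B3LYP-D3(BJ)/def2-SVP in the gas phase, with geometries and harmonic frequencies of that level; in this class one molecule passes through the saddle point. The energy that vibrations keep at absolute zero, the zero-point energy, differs between starting point and saddle point: that difference is added. A correction of -1.0 kcal/mol leads from 12.4 kcal/mol in electronic energy to 11.4 kcal/mol with zero-point energy. In the 114 reactions counted for this class the median correction is -0.7 kcal/mol, four in five from -1.0 kcal/mol to -0.5 kcal/mol. For a further reaction of the class: its electronic barrier less 0.7 kcal/mol, margin 0.3 kcal/mol: enough in at least four of five counted reactions. For this reaction the median correction gives 11.7 kcal/mol, the computed barrier 11.4 kcal/mol: a gap of 0.3 kcal/mol, inside the margin. On the same geometries the more reliable ωB97M-V/def2-TZVP gives this step an electronic barrier of 25.8 kcal/mol.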